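At the reactant end of the path stand two separate molecules, `[CH:6]#[N+:2][O-:5]` and `CO[C:7]1=[CH:8]C(=O)CCC1`. In the three-atom partner, C6 carries a hydrogen and is drawn with a triple bond to N2, which bears a formal positive charge; O5, at the other end, bears the formal negative charge. The ring partner is a six-membered carbocycle. Its double bond C8-C7 has a methoxy group on C7, while C8 carries one hydrogen and is attached to the carbonyl carbon of the ketone.

The product, `CO[C@@:7]12CCCC(=O)[C@@H:8]1[CH:6]=[N:2][O:5]2`, shows what has to happen. C6-C8 forms and O5-C7 forms, so a new heterocycle of five atoms is fused onto the carbocycle. C8-C7 drops to a single bond, and C6-N2 is drawn as a double bond in the product. C7 ends up bearing two oxygen atoms, the methoxy oxygen and O5. At the transition state the reacting atoms form a ring of five atoms.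

The drawn structures leave several matters open. Do the two new bonds change side by side, or one and then the other? Where on the way does the energy maximum lie? How high is it?

Two conventions are needed to follow the path: bond orders are Wiberg bond orders in the IAO basis, and the level is B3LYP-D3(BJ)/def2-SVP in the gas phase and the energies are given in electronic energy, unless something else is named; a barrier is counted from the complex of the two partners.

The thing to look at near the start of the stretch is the pair of distances between the ends of the three-atom partner and the two alkene carbons: at 3% of the stretch of the path in which the bonds change the electronic energy at B3LYP-D3(BJ)/def2-SVP in the gas phase is 9.7 kcal/mol above the complex of the two partners, with C6-C8 at 2.47 Å (bond order 0.08), O5-C7 at 2.67 Å (0.05).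

The next place of interest is the neighbourhood of the energy maximum, where the same two contacts can be read again. The calculation finds that at 25% of that stretch the energy is 14.4 kcal/mol, with C6-C8 at 2.13 Å (bond order 0.33), O5-C7 at 2.49 Å (0.16). As to the position of the saddle point itself, the transition state comes at 24% of the stretch of the path in which the bonds change.

The height of the climb comes out as a barrier in electronic energy above the complex of the two partners at B3LYP-D3(BJ)/def2-SVP in the gas phase that comes to 14.4 kcal/mol. A single-point treatment on the same geometries yields a barrier in electronic energy above the complex of the two partners at ωB97M-V/def2-TZVP//B3LYP-D3(BJ)/def2-SVP in the gas phase that comes to 16.7 kcal/mol.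

There remains the question of sequence for the two new bonds, which is a matter of the whole path and not of any one point on it. On this the computed bond orders are explicit: along the path C6-C8 changes before O5-C7.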